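Take the step `C/[N:9]=[C:7](\c1ccncc1)[O:3][C:6](C)=O>>C[N:9]([C:7](c1ccncc1)=[O:3])[C:6](C)=O` and name the bonds it has to change: N9-C6 forms and O3-C6 breaks. As drawn, from left to right, this step is a Mumm rearrangement. Now read the two sides atom by atom. On the left, C6 carries a methyl group and a carbonyl oxygen and is joined to O3, and O3 is joined to C7. C7 also bears the pyridine ring and a double bond to N9, and N9 bears a methyl group. On the right, C6 is joined to N9. C7-O3 rises to a double bond, and C7-N9 drops to a single bond.

Two things are open. How high is the saddle point between these two structures? And which number do you quote, given that one saddle point can carry several, all of them correct?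

You need a convention before any number. Unless something else is named, an energy here is an electronic energy at ωB97M-V/def2-TZVP on geometries from B3LYP-D3(BJ)/def2-SVP in the gas phase, and a barrier is counted from the reactant at its lowest located minimum. On that convention, this step has a barrier of 19.8 kcal/mol in electronic energy above the reactant at its lowest located minimum at ωB97M-V/def2-TZVP//B3LYP-D3(BJ)/def2-SVP in the gas phase.

That is the bare electronic energy. What happens once the molecule vibrates? With zero-point energy counted in, you get a barrier of 19.2 kcal/mol in electronic energy with zero-point energy above the reactant at its lowest located minimum at ωB97M-V/def2-TZVP//B3LYP-D3(BJ)/def2-SVP in the gas phase. Go on to enthalpy, and the calculation has a barrier of 18.8 kcal/mol in enthalpy above the reactant at its lowest located minimum at ωB97M-V/def2-TZVP//B3LYP-D3(BJ)/def2-SVP in the gas phase. And free energy? The harmonic treatment gives a barrier of 20.4 kcal/mol in free energy (harmonic, 1 atm) above the reactant at its lowest located minimum at ωB97M-V/def2-TZVP//B3LYP-D3(BJ)/def2-SVP in the gas phase.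

The soft vibrations can be treated another way. In the treatment of low modes after Grimme, each vibration's entropy lies between that of a harmonic oscillator and that of a free rotor, the softer the vibration the closer to the rotor, while zero-point energy and enthalpy stay harmonic. With that treatment you read a barrier of 19.9 kcal/mol in free energy (low modes after Grimme, 1 atm) above the reactant at its lowest located minimum at ωB97M-V/def2-TZVP//B3LYP-D3(BJ)/def2-SVP in the gas phase.

What does the standard state do? The harmonic treatment on the other state gives a barrier of 20.4 kcal/mol in free energy (harmonic, 1 M) above the reactant at its lowest located minimum at ωB97M-V/def2-TZVP//B3LYP-D3(BJ)/def2-SVP in the gas phase. The treatment after Grimme on that state gives a barrier of 19.9 kcal/mol in free energy (low modes after Grimme, 1 M) above the reactant at its lowest located minimum at ωB97M-V/def2-TZVP//B3LYP-D3(BJ)/def2-SVP in the gas phase.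

Now keep every geometry as it stands and change the level of theory. With the saddle point and the minima on both sides kept as optimised at B3LYP-D3(BJ)/def2-SVP, the barrier in electronic energy above the reactant at its lowest located minimum in the gas phase comes to 17.4 kcal/mol at B3LYP-D3(BJ)/def2-SVP, 21.5 kcal/mol at M06-2X/6-311+G(d,p), 22.1 kcal/mol at M06-2X/6-31G(d), 16.8 kcal/mol at PBE0-D3(BJ)/def2-SVP and 19.8 kcal/mol at ωB97M-V/def2-TZVP.

How does each level compare with the one that produced the geometry? Set against B3LYP-D3(BJ)/def2-SVP, M06-2X/6-311+G(d,p)//B3LYP-D3(BJ)/def2-SVP raises the barrier, counted from the reactant at its lowest located minimum, by 4.1 kcal/mol, both in electronic energy in the gas phase. Next, set against B3LYP-D3(BJ)/def2-SVP, M06-2X/6-31G(d)//B3LYP-D3(BJ)/def2-SVP raises the barrier, counted from the reactant at its lowest located minimum, by 4.7 kcal/mol, both in electronic energy in the gas phase. And set against B3LYP-D3(BJ)/def2-SVP, PBE0-D3(BJ)/def2-SVP//B3LYP-D3(BJ)/def2-SVP moves the barrier, counted from the reactant at its lowest located minimum, by 0.6 kcal/mol, which counts as about the same, both in electronic energy in the gas phase.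

Last, put a continuum around the molecule. Two models of the first solvent come up now. Going from the gas phase to a conductor-like polarizable continuum model of toluene at B3LYP-D3(BJ)/def2-SVP, in electronic energy, moves the barrier, counted from the reactant at its lowest located minimum, by 0.3 kcal/mol, which counts as about the same. Then, going from the gas phase to the SMD (solvation model based on density) continuum model of toluene at B3LYP-D3(BJ)/def2-SVP, in electronic energy, lowers the barrier, counted from the reactant at its lowest located minimum, by 1.5 kcal/mol. The second solvent also comes with two models. Going from the gas phase to a conductor-like polarizable continuum model of acetonitrile at B3LYP-D3(BJ)/def2-SVP, in electronic energy, moves the barrier, counted from the reactant at its lowest located minimum, by 0.6 kcal/mol, which counts as about the same. Then, going from the gas phase to the SMD (solvation model based on density) continuum model of acetonitrile at B3LYP-D3(BJ)/def2-SVP, in electronic energy, lowers the barrier, counted from the reactant at its lowest located minimum, by 1.3 kcal/mol.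

Where does the step lead? The step has a -20.3 kcal/mol reaction energy in electronic energy between the minima at the two ends of the path at B3LYP-D3(BJ)/def2-SVP in the gas phase. The step has a -18.7 kcal/mol reaction energy in electronic energy between the minima at the two ends of the path at ωB97M-V/def2-TZVP//B3LYP-D3(BJ)/def2-SVP in the gas phase.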